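What barrier and what transition state does the step `O=C1CC[N+:6](=[CH2:7])[N-:8]1.CC(=O)O[CH:2]=[CH2:1]>>CC(=O)O[C@H:2]1[CH2:7][N:6]2CCC(=O)[N:8]2[CH2:1]1` have? The forecaster saw only the structures, the bonds that change, the level, the medium and what was asked, and it saw no number of the calculation. As drawn, from left to right, this step is a 1,3-dipolar cycloaddition of an azomethine imine to an alkene. Partner A is `[CH2:7]=[N+:6]1CCC(=O)[N-:8]1`, which bears N6, C7 and N8, and partner B is `[CH2:1]=[CH:2]OC(C)=O`, which bears C1 and C2.

In partner A, C7 is a methylene end doubly bonded to N6, which bears the formal positive charge. N8 bears the formal negative charge and stands next to the ring carbonyl. In partner B, C2 bears the acetoxy group and C1 is the methylene end. As drawn, C7-C2 forms and N8-C1 forms, while C7-N6 drops to a single bond and C2-C1 drops to a single bond. The product holds a new five-membered ring, fused to the old one through the nitrogen-nitrogen bond.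

The forecaster reasoned that this cyclic azomethine imine should be moderately stabilized and that the alkene should be only mildly activated. The forecaster judged the height of the barrier from those two features. The forecaster thought that C7 should be the more electrophilic terminus and that the oxygen on C2 should act as a donor. The forecaster expected C7-C2 to be the more advanced of the two forming bonds and somewhat shorter at the transition state. The forecaster expected N8-C1 to lag because the nitrogen lone pair should be delocalized into the carbonyl and less nucleophilic. The forecaster judged that both distances should stay well above the final bond lengths. The forecaster concluded that the transition state should be early.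

In the calculation, along the path the bonds change in one stage. The optimised structure of the transition state has a C7-C2 distance of 2.14 Å at the transition state. The forecast of 2.20 Å for C7-C2 came out 0.06 Å too long, which counts as a hit. At the other forming bond, the same structure has an N8-C1 distance of 2.22 Å. The forecast of 2.50 Å for N8-C1 came out 0.28 Å too long. The product end of the path has a C7-C2 distance of 1.54 Å at the product end of the path and an N8-C1 distance of 1.45 Å.

How far have the bonds come? The charges are IAO charges and the bond orders are of Wiberg's kind, in the IAO basis, at B3LYP-D3(BJ)/def2-SVP. The forming bonds show a C7-C2 bond order of 0.40 at the transition state and an N8-C1 bond order of 0.33. The two bonds drawn double in the reactants show a C7-N6 bond order of 1.35 and a C2-C1 bond order of 1.49. Measured along the whole path, C7-C2 stands at 41% of its change in bond order, and N8-C1 stands at 33% of its change in bond order. The two forming bonds have made 37% of their change in bond order on average, with a synchronicity of 0.89 at the transition state. On the look of the transition state, the blind forecast that the transition state would be early holds: this is an early transition state.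

The energies come next. The setting, unless another is named: electronic energy, ωB97M-V/def2-TZVP//B3LYP-D3(BJ)/def2-SVP, the gas phase, with a barrier measured from the separated molecules. The frontier orbitals of the two partners include the HOMO of partner B at -7.0 eV at B3LYP-D3(BJ)/def2-SVP and the LUMO of partner A at -1.7 eV at B3LYP-D3(BJ)/def2-SVP. The gap from the HOMO of partner A to the LUMO of partner B at B3LYP-D3(BJ)/def2-SVP, 5.7 eV, is larger than the gap from the HOMO of partner B to the LUMO of partner A at B3LYP-D3(BJ)/def2-SVP, 5.3 eV. The cost of the approach divides between the partners and their contact: the 14.2 kcal/mol of electronic energy to distort partner A, the 9.9 kcal/mol of electronic energy to distort partner B and the electronic interaction energy of -18.4 kcal/mol between them add up to the barrier of 5.7 kcal/mol in electronic energy above the separated molecules at B3LYP-D3(BJ)/def2-SVP in the gas phase. Between the two sides of the step stands a reaction energy that comes to -45.6 kcal/mol in electronic energy between the separate, relaxed molecules of the two sides at ωB97M-V/def2-TZVP//B3LYP-D3(BJ)/def2-SVP in the gas phase. For the climb to the transition state, the calculation gives a 10.4 kcal/mol barrier in electronic energy above the separated molecules at ωB97M-V/def2-TZVP//B3LYP-D3(BJ)/def2-SVP in the gas phase. The blind forecast of 16.0 kcal/mol for the barrier in electronic energy above the separated molecules at ωB97M-V/def2-TZVP//B3LYP-D3(BJ)/def2-SVP in the gas phase came out 5.6 kcal/mol too high.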